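`C[O:10][c:4]1ccc(COc2ccc(CCC(=O)O)c(F)c2)[cH:2][c:7]1-[c:6]1[c:1]([CH3:3])no[c:9]1[CH3:8]`

The part that moves here is C7-C6, the single bond joining a benzene ring to an isoxazole ring. Here is the drawing: `C[O:10][c:4]1ccc(COc2ccc(CCC(=O)O)c(F)c2)[cH:2][c:7]1-[c:6]1[c:1]([CH3:3])no[c:9]1[CH3:8]`

The motion is a rotation about the bond between two aromatic rings, through the flat form. One rotation about that bond carries one form into the other, with every bond intact. Both geometries and energies are those of OrbMol v2, a neural network potential. Around C7-C6, C4 bears a methoxy group, C2 bears a hydrogen, C1 bears a methyl group and C9 bears a methyl group. Going through the plane brings C4 past C9 and C2 past C1. A benzyl ether arm hangs from the ring carbon beside C2, and it ends in a propanoic acid on a fluorine-bearing benzene ring.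

The forecaster read the drawing and saw a bond crowded on most of its flanking positions, with the methyls on C1 and C9 facing O10 and H2. In the flat form both contacts looked severe, and the forecaster placed the start far from flat, though short of perpendicular, reasoning that some conjugation survived and that the methoxy oxygen was fairly small. Several things seemed to soften the barrier compared with a biaryl of six-membered rings: the exterior angles of the five-membered ring splayed the methyls outward, the methoxy methyl stayed in its ring plane pointing away from the bond, and oxygen was smaller than a carbon substituent. At the flat transition state the forecaster pictured C7-C6 stretching, the rings bending and buckling apart, the methyls rotating to present hydrogens in a staggered way, and perhaps the methoxy group tilting out of plane. Some conjugation regained in the flat form was thought to offset a little of the strain. The long benzyl ether and acid chain looked remote, a mere spectator. The forecaster settled on a moderate barrier through the easier passage.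

Now the calculation. The potential was fitted to ωB97M-V in def2-TZVPD. Geometry first, and it helps to keep the two contact sites apart in these notes. The twist of one ring against the other goes from about 55° in the form it leaves to 2° in the transition structure and to about 55° in the form it reaches. The dihedral angle C4-C7-C6-C1 measures 179° at the transition state. Where C4 passes C9, the nearest approach is O10···H8 at 2.42 Å. Where C2 passes C1, H2···H3 closes to 2.01 Å at the saddle. C7-C6 goes from 1.47 Å in the form it leaves to 1.49 Å at the saddle point and to 1.47 Å in the form it reaches. In the form it leaves the angle C7-C6-C1 is 127°, at the transition state 125°, in the form it reaches 127°.

Energies next. Gas-phase electronic energy is meant, measured from the starting minimum. The path tops out at a saddle point 9.0 kcal/mol above the start. The path began from one initial conformer. The end lies 2.2 kcal/mol above the start. The form at the far end sits under a barrier of 6.8 kcal/mol for the way back.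

Now the scorecard for the forecast. The guess for the barrier, 14.0 kcal/mol, proved 5.0 kcal/mol too high. The guess for the twist at the start, 69°, lay about 14° too wide. The passage with C4 facing C1 was not computed.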